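`Cc1ccc([C:3]2=[C:4](Cl)[C@H:9]3CC[C@@H:7]2[C:5]3=[O:1])cc1`

Question: name the bonds that are made and broken at C5, C7 and C9 in `Cc1ccc([C:3]2=[C:4](Cl)[C@H:9]3CC[C@@H:7]2[C:5]3=[O:1])cc1>>Cc1ccc([C:3]2=[CH:7]CC[CH:9]=[C:4]2Cl)cc1.[C-:5]#[O+:1]`, and place the computed barrier of this step in its class.

As drawn, from left to right, this step is a cheletropic loss of carbon monoxide from a cyclic ketone to a diene.

C9-C5 and C7-C5 break, and no bond forms between atoms that are unbonded in the reactant. The reactant is a bridged bicyclic ketone. Its bridgehead carbons, C7 and C9, each carry one hydrogen and are linked by three bridges: the carbonyl carbon C5 alone, the alkene carbons C3 and C4, and two methylene groups. C5 carries O1 as its doubly bonded oxygen and has no further substituent. C3 bears the para-methylphenyl group and is bonded to C7, whereas C4 bears chlorine and is bonded to C9. C3-C7 rises to a double bond and C9-C4 rises to a double bond, while C4-C3 drops to a single bond. C5-O1 is drawn double in the ketone and triple in carbon monoxide, which has a formal negative charge on C5 and a formal positive charge on O1. The organic product is a six-membered ring with two double bonds. C3 and C4 are the inner carbons of its diene, and C7 and C9 are the ends, joined to each other by the two methylene groups.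

The geometries are those optimised in the gas phase, and a solvent model enters by single-point energies on them; all barriers rest on electronic energies from B3LYP-D3(BJ)/def2-SVP; the zero of every barrier is the reactant at its lowest located minimum. For this step the calculation gives a barrier of 36.9 kcal/mol in the gas phase and of 38.1 kcal/mol in a conductor-like polarizable continuum model of acetonitrile, and the shift is +1.2 kcal/mol. Taking the 453 counted steps of the class together, the shift of the barrier has +1.9 kcal/mol as its median and +1.0 kcal/mol to +2.4 kcal/mol as the span of eight in ten; this step belongs to those counted and lies within that span. If a further step of this class is in question, the barrier in the gas phase plus 1.9 kcal/mol serves as the estimate of the one in the conductor-like model of acetonitrile, in most cases within 0.9 kcal/mol, the span's greatest distance from the median; the margin is as wide as the shift scatters in the class and says nothing of a model's accuracy. Carried out on this step, the rule gives 36.9 kcal/mol plus 1.9 kcal/mol, that is 38.8 kcal/mol; computed in the conductor-like model of acetonitrile, the barrier is 38.1 kcal/mol, and that leaves 0.7 kcal/mol, inside the margin; with nothing added the gap would be 1.2 kcal/mol.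

How often such an estimate holds was counted on some computed cases of the class; for further cases it may hold less often.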